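Notes to self, straight from the drawing: `C[Si](C)(C)/[CH:2]=[CH:4]/[CH2:8][O:6][C:5](C(F)(F)F)=[NH:3]>>C[Si](C)(C)[C@@H:2]([CH:4]=[CH2:8])[NH:3][C:5](C(F)(F)F)=[O:6]`. C2 carries the trimethylsilyl group and one hydrogen, and its double bond to C4 is drawn (E). C4 has one hydrogen and links on to C8, a methylene whose other neighbour is O6. O6 joins C5, which carries the trifluoromethyl group and a double bond to N3, and N3 has one hydrogen of its own. The reactant is one open chain: a silyl-bearing alkene at one end, an imidate at the other.

Now the changes, all in the one step drawn. N3-C2 forms and O6-C8 breaks. C4-C2 drops to a single bond and C8-C4 rises to a double bond. At the other end of the chain, N3-C5 drops to a single bond and C5-O6 rises to a double bond. The product is a secondary amide: C2 is now a stereocentre bearing nitrogen, C8 is a terminal methylene, and C5 is a carbonyl carbon.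

Of this reaction's class 33 reactions are computed by us and summarised on a card (the numbers of one class's reactions, counted together); each is, as drawn, a [3,3]-sigmatropic rearrangement of an allylic imidate to an amide (the Overman type); all of them start from an allyl trifluoroacetimidate with a group on the middle carbon, or an (E) or (Z) group on the far end carbon of the allyl part, or an allyl trichloroacetimidate with an (E) group on the far end carbon of the allyl part; of each the card counts the path that passes through a chair-shaped saddle point. A barrier counts from the minimum at the reactant end of the path; all energies are electronic, at ωB97M-V/def2-TZVP//B3LYP-D3(BJ)/def2-SVP in the gas phase. The card's barriers: median 34.1 kcal/mol; eight in ten from 27.9 kcal/mol to 38.6 kcal/mol. Tried on its own members, each left out in turn, the median of the others misses the calculated barrier by 3.8 kcal/mol on the mean; 33% of these estimates lie within two kcal/mol. Left out in its turn, this reaction is given 33.8 kcal/mol. This reaction's own calculation finds a barrier of 35.5 kcal/mol. This reaction's barrier falls inside the span of eight of ten of the card's barriers. By 1.7 kcal/mol the estimate is too low: a miss smaller than the card's mean error, 3.8 kcal/mol. At the saddle point, in eight of ten of the card's reactions N3-C2 measures between 2.18 Å and 2.26 Å; the card's estimate is 2.22 Å, the calculated length 2.25 Å; in eight of ten of the card's reactions O6-C8 measures between 1.96 Å and 2.05 Å; the card's estimate is 2.01 Å, the calculated length 2.04 Å.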